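Start with what the drawing holds: `CCC[C:9]1=[C:5](C)[CH2:3]S[CH2:4]1>>CCC[c:9]1[c:5](C)[cH:3]s[cH:4]1.[H][H]`. The ring has five members: the sulfur atom, the two methylene carbons C3 and C4 on either side of it, and the doubly bonded pair C5 and C9. C3 carries H3 and stands next to C5, which bears the methyl group. C4 carries H4 and stands next to C9, which bears the propyl chain. H3-C3 and C4-H4 break, and H3-H4 forms. In the ring on the right, C3-C5 and C9-C4 gain double-bond character, and C5-C9 drops to a single bond.

The step drawn here, read from left to right, is a loss of dihydrogen from a five-membered ring (a 1,4-elimination across the ring).

The saddle point and the minima on both sides were optimised at B3LYP-D3(BJ)/def2-SVP, and every other level here is a single point on those geometries. A sceptic has two things to ask. How high is the barrier at the level of the geometry? And what number stands at each other level, for this one saddle point?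

Unless the sentence names something else, read every energy as electronic energy at B3LYP-D3(BJ)/def2-SVP in the gas phase and every barrier as measured from the reactant at its lowest located minimum. At the level of the geometry, the step faces a 60.5 kcal/mol barrier in electronic energy above the reactant at its lowest located minimum at B3LYP-D3(BJ)/def2-SVP in the gas phase. What remains once the dispersion term is removed? The same structures carry a 62.7 kcal/mol barrier in electronic energy above the reactant at its lowest located minimum at B3LYP/def2-SVP//B3LYP-D3(BJ)/def2-SVP in the gas phase. And with the dispersion term kept and the basis set changed? Here the step faces a 64.6 kcal/mol barrier in electronic energy above the reactant at its lowest located minimum at B3LYP-D3(BJ)/6-31G(d)//B3LYP-D3(BJ)/def2-SVP in the gas phase. Three other levels remain to be checked. The calculation brings a 65.9 kcal/mol barrier in electronic energy above the reactant at its lowest located minimum at ωB97X-D/def2-SVP//B3LYP-D3(BJ)/def2-SVP in the gas phase. Beside it stands a 66.2 kcal/mol barrier in electronic energy above the reactant at its lowest located minimum at M06-2X/6-311+G(d,p)//B3LYP-D3(BJ)/def2-SVP in the gas phase. The last single point carries a 63.7 kcal/mol barrier in electronic energy above the reactant at its lowest located minimum at ωB97M-V/def2-TZVP//B3LYP-D3(BJ)/def2-SVP in the gas phase.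

What lies between the two sides of the arrow? The levels, in the same order, bring a reaction energy that comes to 16.4 kcal/mol in electronic energy between the separate, relaxed molecules of the two sides at B3LYP-D3(BJ)/def2-SVP in the gas phase, a reaction energy that comes to 14.8 kcal/mol in electronic energy between the separate, relaxed molecules of the two sides at B3LYP/def2-SVP//B3LYP-D3(BJ)/def2-SVP in the gas phase and a reaction energy that comes to 18.8 kcal/mol in electronic energy between the separate, relaxed molecules of the two sides at B3LYP-D3(BJ)/6-31G(d)//B3LYP-D3(BJ)/def2-SVP in the gas phase. Then come a reaction energy that comes to 20.0 kcal/mol in electronic energy between the separate, relaxed molecules of the two sides at ωB97X-D/def2-SVP//B3LYP-D3(BJ)/def2-SVP in the gas phase, a reaction energy that comes to 18.0 kcal/mol in electronic energy between the separate, relaxed molecules of the two sides at M06-2X/6-311+G(d,p)//B3LYP-D3(BJ)/def2-SVP in the gas phase and a reaction energy that comes to 16.8 kcal/mol in electronic energy between the separate, relaxed molecules of the two sides at ωB97M-V/def2-TZVP//B3LYP-D3(BJ)/def2-SVP in the gas phase.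

How far does each barrier stand from that of the geometry's own level? Take the dispersion term alone. At B3LYP-D3(BJ)/def2-SVP, in electronic energy, the D3(BJ) dispersion term lowers the barrier, counted from the reactant at its lowest located minimum, by 2.2 kcal/mol. For the basis set, going from B3LYP-D3(BJ)/def2-SVP to B3LYP-D3(BJ)/6-31G(d)//B3LYP-D3(BJ)/def2-SVP, in electronic energy in the gas phase, raises the barrier, counted from the reactant at its lowest located minimum, by 4.1 kcal/mol. Of the remaining three, going from B3LYP-D3(BJ)/def2-SVP to ωB97X-D/def2-SVP//B3LYP-D3(BJ)/def2-SVP, in electronic energy in the gas phase, raises the barrier, counted from the reactant at its lowest located minimum, by 5.4 kcal/mol. Next, going from B3LYP-D3(BJ)/def2-SVP to M06-2X/6-311+G(d,p)//B3LYP-D3(BJ)/def2-SVP, in electronic energy in the gas phase, raises the barrier, counted from the reactant at its lowest located minimum, by 5.7 kcal/mol. Finally, going from B3LYP-D3(BJ)/def2-SVP to ωB97M-V/def2-TZVP//B3LYP-D3(BJ)/def2-SVP, in electronic energy in the gas phase, raises the barrier, counted from the reactant at its lowest located minimum, by 3.2 kcal/mol.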